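A: Here is the step: `COC(OC)[C:1](/[CH:8]=[CH:2]\[CH:3]=[CH2:7])=[C:6]=O>>COC(OC)[C:1]1=[CH:8][CH:2]=[CH:3][CH2:7][C:6]1=O`. One bond has to be made, C6-C7, and as drawn no bond has to be broken.

B: So the remaining changes are shifts of double bonds?

A: Yes. C1-C8 rises to a double bond, and C2-C3 rises to a double bond. C6-C1 drops to a single bond, C8-C2 drops to a single bond, and C3-C7 drops to a single bond.

B: What links C6 to C7 in the reactant?

A: A chain. It runs from C1 through C8, C2 and C3 to C7, with double bonds at C8-C2 and C3-C7. C6 stands on C1 by a double bond and carries the oxygen. C7 is a methylene end.

B: And the carbon with the two methoxy groups?

A: It stays on C1 on both sides of the arrow.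

B: What ring comes out?

A: The product as drawn has a six-membered ring. Its atoms, in order, are C1, C8, C2, C3, C7 and C6, and the oxygen stays on C6 as a ketone. As drawn, from left to right, this step is a six-electron ring closure of a dienylketene to a cyclohexa-2,4-dienone.

B: Before we walk the path, what scale do we read it on?

A: What follows is electronic energy at B3LYP-D3(BJ)/def2-SVP in the gas phase wherever nothing else is named, with each barrier counted from the minimum at the reactant end of the path. By bond order is meant the Wiberg bond order in the IAO basis, by charge the IAO charge.

B: Then C6-C7 is the bond to look at. Where does it stand on the climb?

A: In the calculation, 5% into the stretch of the path in which the bonds change, the electronic energy at B3LYP-D3(BJ)/def2-SVP in the gas phase stands at 4.6 kcal/mol above the minimum at the reactant end of the path; C6-C7 is 2.56 Å long (bond order 0.08).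

B: Where does the transition state lie?

A: On the computed path, the transition state lies at 42% of the stretch of the path in which the bonds change.

B: How high is it?

A: The climb comes out as a barrier in electronic energy above the minimum at the reactant end of the path at B3LYP-D3(BJ)/def2-SVP in the gas phase that comes to 9.2 kcal/mol. Beside it stands a barrier in electronic energy above the minimum at the reactant end of the path at ωB97M-V/def2-TZVP//B3LYP-D3(BJ)/def2-SVP in the gas phase that comes to 12.9 kcal/mol.

B: Is that transition state early or late?

A: Judged by how far the bond changes have come, the transition state is early.

B: Do the bonds change together or one after the other?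

A: Along the path the bonds change in one stage.

B: And C6-C7 itself, where on the stretch is its change midway?

A: C6-C7 reaches half of its change at 55% of the stretch of the path in which the bonds change.

B: On the other side of the transition state, what of C6-C7?

A: The calculation finds that 77% into the stretch of the path in which the bonds change, the electronic energy at B3LYP-D3(BJ)/def2-SVP in the gas phase stands at 4.8 kcal/mol below the minimum at the reactant end of the path; C6-C7 is 1.81 Å long (bond order 0.78). The point at 77% of that stretch is not the path's end: its energy stands 22.2 kcal/mol above the minimum at the product end of the path. For the step as drawn, the calculation gives a reaction energy of -27.0 kcal/mol in electronic energy between the minima at the two ends of the path at B3LYP-D3(BJ)/def2-SVP in the gas phase.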